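In `C[S@@:1](=[O:6])[C@H:4]1CC[CH2:3]1>>C[S:1][OH:6].C1C[CH:3]=[CH:4]1`, a sulfinyl group stands on one carbon of a cyclobutane, and a methylene carbon of the same ring stands next to it. The step drawn here, read from left to right, is a sulfoxide syn elimination.

The reactant `C[S@@:1](=[O:6])[C@H:4]1CC[CH2:3]1` is one molecule with three groups on its sulfur: a methyl group, the oxygen O6 and the ring carbon C4. S1 is drawn as a stereocentre with its configuration specified. The ring has four carbons: C4, C3 and two further methylene carbons that carry no label and appear in none of the bond changes. C4 bears one hydrogen besides S1 and its two ring neighbours. C3 bears two hydrogens, and one of these is named H3. The ring has no substituent other than the sulfinyl group, and O6 bears no hydrogen in the reactant.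

Two bonds break and one forms. H3-C3 breaks and H3-O6 forms, so a hydrogen of the ring ends on the sulfinyl oxygen. C4-S1 breaks, so the sulfur group parts from the ring as a separate molecule. C3-C4 rises to a double bond, and S1-O6 drops to a single bond. One molecule thus gives two. The ring of `[CH:3]1=[CH:4]CC1` still has four carbons and now holds a double bond, with one hydrogen on each of C3 and C4. In the sulfenic acid `C[S:1][OH:6]`, S1 bears the methyl group and O6, and O6 now bears the former H3.

Electronic energies in the gas phase, barriers from the reactant at its lowest located minimum; both levels on geometries from B3LYP-D3(BJ)/def2-SVP. From B3LYP-D3(BJ)/def2-SVP to ωB97M-V/def2-TZVP this step's barrier goes from 27.5 kcal/mol to 39.8 kcal/mol: by +12.3 kcal/mol. The 48 steps of its class computed alike show +12.1 kcal/mol in the median for that change, eight of ten between +10.3 kcal/mol and +13.9 kcal/mol: this step lies inside that span. In eight of ten or more of these steps the class's median, added to the barrier at B3LYP-D3(BJ)/def2-SVP, gave the barrier at ωB97M-V/def2-TZVP to within 1.8 kcal/mol: on a next step of the class computed alike allow for that much. For this step too the sum came within the allowance: 39.6 kcal/mol, 0.2 kcal/mol from its barrier at ωB97M-V/def2-TZVP; without the median added the miss is 12.3 kcal/mol; this step is one of the 48 steps counted.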